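`C[B:9](C)[C@H:3]1[CH:5]=[CH:2][CH:1]=[C:8]1C1CC1>>C[B:9](C)[C@@H:5]1[CH:3]=[C:8](C2CC2)[CH:1]=[CH:2]1`

`COC[C:8]1=[CH:1][CH:2]=[CH:5][C@H:3]1[B:9](C)C>>COC[C:8]1=[CH:3][C@H:5]([B:9](C)C)[CH:2]=[CH:1]1`

The pair shown is made of two reactions of a single class: from left to right as drawn, a [1,5]-sigmatropic shift of a boryl group around a cyclopentadiene ring each time.

The cyclopropyl member and the methoxymethyl member share a five-membered carbon ring, with the atoms C1, C2, C3, C5 and C8, and a dimethylboryl group, whose boron is B9. On the left-hand side of each reaction stands a substituted cyclopentadiene in which C3 bears the boron and one hydrogen. On the right-hand side stands an isomer in which C5 bears the boron and one hydrogen. In both members alike, the right-hand side has the bond B9-C5 and the double bonds C3-C8 and C2-C1, which are single on the left-hand side. Gone from the right-hand side are B9-C3 and the double bonds C5-C2 and C1-C8, which are single there. The one group that is changed stands on C8: a cyclopropyl ring in the cyclopropyl member, and in the methoxymethyl member a methoxymethyl group, joined through its methylene carbon. On the left-hand side, C8 is a ring neighbour of C3, the carbon that holds the boron, and one end of the double bond C1-C8. On the right-hand side, C8 is one end of the double bond C3-C8, and C3 stands between C8 and C5, the carbon that now holds the boron.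

What is compared throughout is the electronic reaction energy at B3LYP-D3(BJ)/def2-SVP; both reaction energies are defined alike: the difference between the reactant and the product, each at its lowest located minimum, with the left-hand side subtracted; lower means more negative or less positive, and a lower member is named only where the two differ by more than 1.0 kcal/mol; the same structures, those optimised in the gas phase, are used in both media.

The cyclopropyl member's reaction energy in the gas phase amounts to 1.1 kcal/mol, the methoxymethyl member's to 3.3 kcal/mol; the two differ by 2.2 kcal/mol, with the cyclopropyl member the lower.

For the reaction energy in a conductor-like polarizable continuum model of toluene the calculation returns 1.2 kcal/mol for the cyclopropyl member and 3.2 kcal/mol for the methoxymethyl member, so that the cyclopropyl member lies 2.0 kcal/mol lower.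

On paper, the methoxymethyl member's reaction forwards and the cyclopropyl member's backwards add up to an exchange, whose energy is the methoxymethyl member's reaction energy less the cyclopropyl member's.

As the medium changes, the cyclopropyl member's reaction energy shifts by +0.1 kcal/mol, the methoxymethyl member's by -0.1 kcal/mol; that takes the difference from +2.2 kcal/mol to +2.0 kcal/mol: a change of 0.2 kcal/mol.

In this class, where 65 pairs of 50 reactions are counted, the median shift of a reaction energy is 0.1 kcal/mol in size, the median change of a difference 0.2 kcal/mol; eight in ten differences change by 0.4 kcal/mol or less; a lower member is named in the gas phase in 47 pairs; in the conductor-like model of toluene that member stays lower in 46, gives way in none, and the call is too close in 1; this pair is part of that count.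

On a further pair from this class, the difference in the gas phase is kept as the estimate in the conductor-like model of toluene, with 0.4 kcal/mol either way covering eight cases out of ten; the lower member stays the lower in 46 of 47 pairs that can be ranked; here the difference is no steadier than a single reaction energy, whose median shift is 0.1 kcal/mol against 0.2 kcal/mol; the accuracy of the continuum model is not what these counts test.

For this pair the rule is off by 0.2 kcal/mol, a miss within the 0.4 kcal/mol that covers eight pairs in ten; and the cyclopropyl member keeps the lower reaction energy from the gas phase to the conductor-like model of toluene.

How often such an estimate holds was counted on some computed cases of the class; for further cases it may hold less often.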